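You have two bonds to make in `C[C:9]1=[CH:6]C[CH:3]=[CH:2]1.N#C[C:5]#[CH:7]>>C[C:9]1=[CH:2][C@H:3]2C[C@@H:6]1[CH:7]=[C:5]2C#N`: C6-C7 and C3-C5. The step drawn here, read from left to right, is a Diels-Alder reaction with an alkyne as the dienophile. And what has to break? As drawn, no two atoms part company here, and the change lies in the multiple bonds. Look at the left side. One molecule is a cyclopentadiene, a five-membered carbon ring with one methylene carbon and a methyl group on one of its ring carbons. Its double bonds are C6-C9 and C2-C3, and a single bond joins C9 to C2. The methyl group stands on C9. C6 and C3 each carry one hydrogen, and both are bonded to the methylene carbon. The partner is cyanoacetylene, with a hydrogen on C7 and the cyano group on C5. What stands on the right? A norbornadiene skeleton, a bicyclic diene in which the methylene carbon bridges C3 and C6. On this side, C6-C9 drops to a single bond and C2-C3 drops to a single bond. C9-C2 rises to a double bond. C7-C5 drops from a triple bond to a double bond.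
A reaction energy is the difference between the separate, relaxed molecules of the two sides; both levels are run on one set of geometries, from B3LYP-D3(BJ)/def2-SVP; electronic energies in the gas phase are used throughout. At B3LYP-D3(BJ)/def2-SVP this step's reaction energy is -39.8 kcal/mol; at B3LYP-D3(BJ)/def2-TZVP it is -33.7 kcal/mol: the reaction energy shifts by +6.1 kcal/mol. In this class, with 121 steps counted, the same change of level shifts the reaction energy by +5.7 kcal/mol in the median, by +4.9 kcal/mol to +8.3 kcal/mol in eight of ten; this step is among those counted and lies inside that span. On a further step of the class, its reaction energy at B3LYP-D3(BJ)/def2-SVP plus 5.7 kcal/mol stands for the one at B3LYP-D3(BJ)/def2-TZVP, allowing 2.6 kcal/mol (how far the span above reaches from its median); the margin tells how well the one level can stand in for the other in this class, not how accurate either is. On this step: -39.8 kcal/mol plus 5.7 kcal/mol gives -34.1 kcal/mol; the value computed at B3LYP-D3(BJ)/def2-TZVP is -33.7 kcal/mol; the difference, 0.4 kcal/mol, is inside the margin.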